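`CC(=O)c1ccc(/[N:7]=[CH:1]/[CH:2]=[C:5](/C)[CH3:3])cc1`

Note to self, reading the drawing first. N7 carries a benzene ring with an acetyl group para to it. C1 is double-bonded to N7 and bears one hydrogen. C2 also bears one hydrogen and is double-bonded to C5. C5 holds two methyl carbons, and one of them is C3, the carbon that bears H3. The step as drawn: `CC(=O)c1ccc(/[N:7]=[CH:1]/[CH:2]=[C:5](/C)[CH3:3])cc1>>CC(=O)c1ccc([NH:7]/[CH:1]=[CH:2]\[C:5](C)=[CH2:3])cc1`.

As drawn, from left to right, this step is a [1,5] sigmatropic shift of hydrogen from a methyl group, cis to the imine carbon and facing the lone pair of nitrogen, to the nitrogen of a 1-azadiene, giving a dienamine.

So H3-C3 breaks and H3-N7 forms. C1-N7 drops to a single bond, C2-C1 rises to a double bond, C5-C2 drops to a single bond, and C3-C5 rises to a double bond. The ring and the acetyl group stay as drawn.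

The forecaster pictured one concerted motion with a single saddle and no intermediate. It reasoned that nitrogen should take up H3 better than a carbon would. It reasoned that the dienamine should be more stable than the imine, and it argued that this should pull the barrier down. It mistook the methyl carbon at C3, which is in fact allylic, for an unactivated one, and argued that this should push the other way. The conformation for the cyclic array should cost a little as well. The forecaster judged that a balance of these would give one firm number for the barrier. It reasoned that two atoms of comparable affinity should share H3 in a cyclic array, so neither bond should lead and the transition state should be central. The path should run in one stage with no shoulder.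

Now the conventions for my numbers. What follows is electronic energy at B3LYP-D3(BJ)/def2-SVP in the gas phase wherever nothing else is named, with each barrier counted from the minimum at the reactant end of the path. Also, by bond order is meant the Wiberg bond order in the IAO basis.

In the calculation, watching H3-C3 and H3-N7, at 26% of the stretch of the path in which the bonds change the electronic energy at B3LYP-D3(BJ)/def2-SVP in the gas phase is 16.1 kcal/mol above the minimum at the reactant end of the path, with H3-N7 at 1.64 Å (bond order 0.15), H3-C3 at 1.14 Å (0.77).

Where does the transition state lie? The transition state comes at 44% of the stretch of the path in which the bonds change. The blind forecast that the transition state would be central holds: the two forming and breaking bonds have made 51% of their change in bond order at the transition state, on average: by that measure (under 40% early, over 60% late) it is central; where it lies on the way, in per cent of the stretch, is another measure.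

How high is the saddle? The calculation gives a barrier in electronic energy above the minimum at the reactant end of the path at ωB97M-V/def2-TZVP//B3LYP-D3(BJ)/def2-SVP in the gas phase that comes to 28.8 kcal/mol. Right beside it stands a barrier in electronic energy above the minimum at the reactant end of the path at B3LYP-D3(BJ)/def2-SVP in the gas phase that comes to 24.7 kcal/mol. The blind forecast of 31.0 kcal/mol for the barrier in electronic energy above the minimum at the reactant end of the path at B3LYP-D3(BJ)/def2-SVP in the gas phase lies 6.3 kcal/mol over the calculated value.

And do H3-C3 and H3-N7 change together or one after the other? The blind forecast that the two bonds would change together along the path is left without a verdict here.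

As for the profile, the forecast that the path would run in one stage holds: the path has a single stage.

Next stop, H3-N7 and H3-C3 once more: at 96% of the stretch of the path in which the bonds change the electronic energy at B3LYP-D3(BJ)/def2-SVP in the gas phase is 8.4 kcal/mol above the minimum at the reactant end of the path, with H3-N7 at 1.02 Å (bond order 0.82), H3-C3 at 1.93 Å (0.06).

At 96% of that stretch the path is not yet at its end: the energy there lies 7.7 kcal/mol above the minimum at the product end of the path.

The step has a 0.7 kcal/mol reaction energy in electronic energy between the minima at the two ends of the path at B3LYP-D3(BJ)/def2-SVP in the gas phase.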